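In `C[C:6](=[CH2:7])[CH2:5][O:2][S@:1](C)=O>>C[C:6]([CH2:7][S@@:1](C)(=O)=[O:2])=[CH2:5]`, C7-S1 has to be made and C5-O2 has to be broken. The step drawn here, read from left to right, is a [2,3] rearrangement of an allyl sulfinate to an allyl sulfone. The reactant is a sulfinate ester: O2 links S1 to the methylene carbon C5, and S1, a stereocentre as drawn, carries a methyl group and a terminal oxygen. C5 is attached to C6, which bears a methyl group and a double bond to the methylene end C7. At the saddle point the reacting atoms S1, O2, C5, C6 and C7 form a ring of five atoms. In the product, a sulfone, O2-S1 rises to a double bond, which gives S1 two doubly bonded oxygens. C6-C5 rises to a double bond, C7-C6 drops to a single bond, and C5 becomes the methylene end of the new alkene. The level is B3LYP-D3(BJ)/def2-SVP throughout, and the kind of energy is electronic; barriers are heights above the reactant at its lowest located minimum; the structures are the gas-phase ones throughout, and a solvent model is laid on them in single-point calculations. For this step the calculation gives a barrier of 37.4 kcal/mol in the gas phase and of 35.8 kcal/mol in a conductor-like polarizable continuum model of toluene; that makes a shift of -1.6 kcal/mol. Across the 96 steps counted in this class, eight of ten shifts lie from -2.4 kcal/mol to -1.4 kcal/mol, around a median of -1.7 kcal/mol; this step, itself counted, lies within that span. If a further step of this class is in question, the barrier in the gas phase less 1.7 kcal/mol serves as the estimate of the one in the conductor-like model of toluene; the margin that goes with the estimate is 0.7 kcal/mol (so far does the span reach from its median); what the margin covers is the shift's spread among the counted steps, not a model's error. On the present step 37.4 kcal/mol less 1.7 kcal/mol comes out at 35.7 kcal/mol; the barrier computed in the conductor-like model of toluene is 35.8 kcal/mol, a distance of 0.1 kcal/mol, inside the margin; the barrier in the gas phase, left as it is, lies 1.6 kcal/mol from the value computed in the conductor-like model of toluene.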